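`C/[CH:6]=[S+:4]/[O-:7].FC(F)(F)[C:1]1=[CH:2]CCCC1`

Start with the bonds that have to be made, C6-C2 and O7-C1, in this step: `C/[CH:6]=[S+:4]/[O-:7].FC(F)(F)[C:1]1=[CH:2]CCCC1>>C[C@@H:6]1[S:4][O:7][C@:1]2(C(F)(F)F)CCCC[C@H:2]12`. The step drawn here, read from left to right, is a 1,3-dipolar cycloaddition of a sulfine (a thiocarbonyl oxide) to an alkene. The ring that holds the reacting double bond sits under the dipole's middle atom, and the group on that ring's reacting carbon points away from that atom.

Now read the two partners atom by atom with me. In the sulfine, `C/[CH:6]=[S+:4]/[O-:7]`, you have three atoms in a row: C6, S4 and O7. C6 carries a methyl group and a hydrogen, and it is drawn double-bonded to S4. S4 has the formal plus charge, and O7 has the formal minus charge. In the alkene, `FC(F)(F)[C:1]1=[CH:2]CCCC1`, C1 and C2 are the two carbons of the double bond, and both belong to a six-membered ring. C1 carries the trifluoromethyl group, and C2 carries a hydrogen.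

Now join the ends of the row to the ends of the double bond: C6 bonds to C2, and O7 bonds to C1. C6-S4 drops to a single bond. C2-C1 drops to a single bond. Look at the product, `C[C@@H:6]1[S:4][O:7][C@:1]2(C(F)(F)F)CCCC[C@H:2]12`, and you find a new five-membered ring with sulfur and oxygen side by side, fused to the six-membered ring of the alkene. The methyl group on C6 and the trifluoromethyl group on C1 both stand on that new ring. S4 and O7 are drawn neutral there.

You have the structures and the bonds, so turn to the path. A note on the numbers to come: barriers are counted from the complex of the two partners; unless something else is named they are given in electronic energy, in the gas phase, at B3LYP-D3(BJ)/def2-SVP. The charges are IAO charges and the bond orders are of Wiberg's kind, in the IAO basis.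

Take the two pairs of atoms, C6 with C2 and O7 with C1, and keep your eye on them. 3% into the stretch of the path in which the bonds change, the electronic energy at B3LYP-D3(BJ)/def2-SVP in the gas phase stands at 8.7 kcal/mol above the complex of the two partners; C6-C2 is 2.69 Å long (bond order 0.06), O7-C1 is 2.56 Å long (0.05).

Where does the transition state lie? The transition state lies at 47% of the stretch of the path in which the bonds change. How high does it stand? The calculation finds a 19.1 kcal/mol barrier in electronic energy above the complex of the two partners at B3LYP-D3(BJ)/def2-SVP in the gas phase. Beside that stands a 27.1 kcal/mol barrier in electronic energy above the complex of the two partners at ωB97M-V/def2-TZVP//B3LYP-D3(BJ)/def2-SVP in the gas phase. How far have the two forming bonds come at this point? The two forming bonds have made 37% of their change in bond order at the transition state, on average: by that measure (under 40% early, over 60% late) it is early; where it lies on the way, in per cent of the stretch, is another measure. Along the path the bonds change in one stage.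

Go on along the path and look at C6-C2 and O7-C1 again. 98% into the stretch of the path in which the bonds change, the electronic energy at B3LYP-D3(BJ)/def2-SVP in the gas phase stands at 18.6 kcal/mol below the complex of the two partners; C6-C2 is 1.64 Å long (bond order 0.95), O7-C1 is 1.58 Å long (0.86). At 98% of that stretch the path is not yet at its end: the energy there lies 14.3 kcal/mol above the minimum at the product end of the path. The whole step comes out with a -32.9 kcal/mol reaction energy in electronic energy between the minima at the two ends of the path at B3LYP-D3(BJ)/def2-SVP in the gas phase. The def2-SVP basis is too small for the bonds of oxidised sulfur. On the same geometries the more reliable ωB97M-V/def2-TZVP gives this step a reaction energy of -27.6 kcal/mol.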